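`C[N+:1](C)([CH2-:6])[CH2:4][C@@H:5](C)C1CC1`

H5-C6 forms, H5-C5 breaks and C4-N1 breaks in the step `C[N+:1](C)([CH2-:6])[CH2:4][C@@H:5](C)C1CC1>>C[N:1](C)[CH3:6].C[C:5](C1CC1)=[CH2:4]`. What can be read off the drawing before anything is computed? In the reactant, N1 carries the positive formal charge and its neighbour C6 the negative one. C4 links N1 to C5, and C5 bears H5, a methyl group and a three-membered carbon ring. H5 is bonded to C5 on the left of the arrow and to C6 on the right, in `CN(C)C`. In the other product, `[CH2:4]=[C:5](C)C1CC1`, C5-C4 rises to a double bond.

The step drawn here, read from left to right, is an alpha',beta elimination of a free ammonium ylide over five centres, the ylide carbon taking the beta hydrogen, giving an alkene and a tertiary amine.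

What has to be known before a height for this step means anything? Its level. The saddle point and the minima on both sides were optimised at B3LYP-D3(BJ)/def2-SVP in gas phase, and every other level here is a single point on those geometries. Three questions are open. How high is the saddle point above the reactant? What separates the two sides in energy? What does each number read when another level is applied to the same structures?

Unless the sentence names something else, read every energy as electronic energy at B3LYP-D3(BJ)/def2-SVP in the gas phase and every barrier as measured from the reactant at its lowest located minimum.

For the height of the saddle point, the calculation gives a barrier of 6.8 kcal/mol above the reactant at its lowest located minimum, in electronic energy at B3LYP-D3(BJ)/def2-SVP in the gas phase. Between the two sides stands a reaction energy that comes to -43.2 kcal/mol between the separate, relaxed molecules of the two sides, in electronic energy at B3LYP-D3(BJ)/def2-SVP in the gas phase.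

Start with the basis set: B3LYP-D3(BJ)/6-31G(d) keeps the functional of the optimisation and exchanges the basis set. What becomes of the barrier? On the same structures there is a barrier of 7.5 kcal/mol above the reactant at its lowest located minimum, in electronic energy at B3LYP-D3(BJ)/6-31G(d)//B3LYP-D3(BJ)/def2-SVP in the gas phase. The two sides are then separated by a reaction energy that comes to -44.4 kcal/mol between the separate, relaxed molecules of the two sides, in electronic energy at B3LYP-D3(BJ)/6-31G(d)//B3LYP-D3(BJ)/def2-SVP in the gas phase. How large is the shift? With B3LYP-D3(BJ)/def2-SVP as the reference, B3LYP-D3(BJ)/6-31G(d)//B3LYP-D3(BJ)/def2-SVP moves the barrier, counted from the reactant at its lowest located minimum, by no more than 0.7 kcal/mol, in electronic energy in the gas phase: the two values count as about the same.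

The remaining case exchanges both the functional and the basis set, at ωB97X-D/def2-TZVP. What does the saddle point read there? This single point yields a barrier of 12.5 kcal/mol above the reactant at its lowest located minimum, in electronic energy at ωB97X-D/def2-TZVP//B3LYP-D3(BJ)/def2-SVP in the gas phase. For the two sides it yields a reaction energy that comes to -41.1 kcal/mol between the separate, relaxed molecules of the two sides, in electronic energy at ωB97X-D/def2-TZVP//B3LYP-D3(BJ)/def2-SVP in the gas phase. And the shift? With B3LYP-D3(BJ)/def2-SVP as the reference, ωB97X-D/def2-TZVP//B3LYP-D3(BJ)/def2-SVP gives a barrier, counted from the reactant at its lowest located minimum, that is 5.7 kcal/mol higher, in electronic energy in the gas phase.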